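Groups on and next to the reacting atoms, as drawn: `[H]/N=[CH:3]/[O:4][C:7](C)=[C:2](C)C>>[H]/N=[CH:3]/[C:2](C)(C)[C:7](C)=[O:4]`. This step is classed by the bonds that change in it: a carbon-carbon bond forms, a carbon-oxygen bond breaks, a carbon-oxygen single bond becomes a double bond and a carbon-carbon double bond becomes a single bond; the other members are steps that start from one molecule, taken from a public data set and computed anew, that share this pattern. The class takes in which changing bonds share an atom and leaves out all else in a structure; in size the members go up to 10 non-hydrogen atoms.

The reactant is an open chain of one neutral molecule. C3 carries one hydrogen and a double bond to a nitrogen, and that nitrogen carries a hydrogen of its own. O4 is an ether oxygen that links C3 to C7. C7 bears one methyl group and stands in a double bond to C2. C2 bears two methyl groups and has no hydrogen on it. O4 and C2 are both neighbours of C7, so the carbon C3, with its nitrogen, has a short hop to make, from one neighbour of C7 to the other. C3-O4 breaks and C2-C3 forms in the same step. C7-O4 rises to a double bond, and C7-C2 drops to a single bond. At the saddle point the reacting atoms C2, C3, O4 and C7 form a ring of four atoms. The product, `[H]/N=[CH:3]/[C:2](C)(C)[C:7](C)=[O:4]`, is a ketone: O4 is now the carbonyl oxygen on C7, and C2 is a quaternary carbon that bears C3, C7 and its two methyl groups.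

On geometries from B3LYP-D3(BJ)/def2-SVP throughout: electronic energies in the gas phase, with barriers from the minimum at the reactant end of the path. Between B3LYP/def2-SVP and B3LYP-D3(BJ)/def2-SVP this step's barrier moves by -1.3 kcal/mol: from 65.1 kcal/mol to 63.8 kcal/mol. Of its class 82 steps are computed alike: for them that move has a median of -0.6 kcal/mol, and eight of ten lie between -1.8 kcal/mol and -0.1 kcal/mol: this step lies inside that span. A median move of -0.6 kcal/mol is less than the scatter around it: the allowance counts for more than the median; what carries over to a next step computed alike is the barrier at B3LYP/def2-SVP plus the class's median, with an allowance of 1.2 kcal/mol, as an estimate of the barrier at B3LYP-D3(BJ)/def2-SVP: in the class itself that held for eight of ten or more of the steps. With nothing added this step's barriers at B3LYP/def2-SVP and at B3LYP-D3(BJ)/def2-SVP lie 1.3 kcal/mol apart; the class's median added gives a sum of 64.5 kcal/mol, 0.7 kcal/mol away: within the allowance. This step is one of the 82 steps counted.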